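Let us put both cations on the board, `[CH2:2]=[CH:5][C+]([CH:4]=[CH2:6])c1ccc(Cl)cc1` and `[CH2:2]=[CH:5][C+]([CH:4]=[CH2:6])C(C)(C)C`. Each has a formally cationic carbon carrying two vinyl arms and a third group. The arms end in C2 and C6. We join those two ends, and C2-C6 forms. The double bonds of the arms are C2-C5 and C4-C6, and each drops to a single bond, while the bond from C4 to the central carbon rises to a double bond. The product as drawn holds a five-membered ring. Its formal charge is drawn on C5.

Now the one change. The third group is 4-chlorophenyl in one member and tert-butyl in the other. It sits neither on C2 nor on C6. Its carbon stands between C4 and C5, next to both.

What would such a group do to the barrier? The forecaster reasoned that the 4-chlorophenyl ring would conjugate with the charge on the central carbon and stabilize that reactant strongly. It expected this conjugation to fade on the way to the transition state, and that loss should raise the barrier of that member. The forecaster thought the tert-butyl group would stabilize its reactant more weakly and would give up less during the closure. The forecaster concluded that the tert-butyl member should have the lower barrier, and it guessed a size for the gap.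

Energies are given in electronic energy at ωB97M-V/def2-TZVP//B3LYP-D3(BJ)/def2-SVP in the gas phase, unless something else is named, and a barrier is counted from the reactant at its lowest located minimum. The blind forecast that the tert-butyl member would have the lower barrier holds: the barrier in electronic energy above the reactant at its lowest located minimum at ωB97M-V/def2-TZVP//B3LYP-D3(BJ)/def2-SVP in the gas phase for the 4-chlorophenyl member, 12.1 kcal/mol, is higher than that for the tert-butyl member, 6.7 kcal/mol. On the size of the gap, the blind forecast of 5.0 kcal/mol for the gap by which the tert-butyl member would lie below the other, both barriers taken in electronic energy above the reactant at its lowest located minimum at ωB97M-V/def2-TZVP//B3LYP-D3(BJ)/def2-SVP in the gas phase, came out 0.4 kcal/mol too small, which counts as a hit. In the calculation, the barrier in electronic energy above the reactant at its lowest located minimum at ωB97M-V/def2-TZVP//B3LYP-D3(BJ)/def2-SVP in the gas phase of the 4-chlorophenyl member lies 5.4 kcal/mol above that of the tert-butyl member.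

Now we turn to each member's transition state and take the bonds one at a time. The bond orders are of Wiberg's kind, in the IAO basis, at B3LYP-D3(BJ)/def2-SVP. We begin with the new bond. The share of its change in bond order that C2-C6 has made at the transition state of the tert-butyl member, 32%, is smaller than that at the transition state of the 4-chlorophenyl member, 41%. Each member also has its own place along the path. The transition state of the tert-butyl member is early, and the transition state of the 4-chlorophenyl member is central.

Where does the step end for each member? The reaction energy in electronic energy between the separate, relaxed molecules of the two sides at ωB97M-V/def2-TZVP//B3LYP-D3(BJ)/def2-SVP in the gas phase for the 4-chlorophenyl member, -12.7 kcal/mol, is higher than that for the tert-butyl member, -22.2 kcal/mol.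

One pair of barriers remains for the board. The barrier in electronic energy above the reactant at its lowest located minimum at B3LYP-D3(BJ)/def2-SVP in the gas phase for the tert-butyl member, 7.8 kcal/mol, is lower than that for the 4-chlorophenyl member, 15.1 kcal/mol.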